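`CCS(=O)(=O)[N:7]=[S@@:1](C)[CH2:6][C:5](C)=[CH2:4]`

The nitrogen N7 carries an ethylsulfonyl group and is drawn doubly bonded to S1. S1 also bears a methyl group and the methylene carbon C6. C6 is joined to C5, which bears a second methyl group and a double bond to the terminal methylene carbon C4. The step as drawn is `CCS(=O)(=O)[N:7]=[S@@:1](C)[CH2:6][C:5](C)=[CH2:4]>>CCS(=O)(=O)[N:7]([CH2:4][C:5](C)=[CH2:6])[S:1]C`. The step drawn here, read from left to right, is a [2,3] rearrangement of an allyl sulfilimine to an N-allyl sulfenamide. C4-N7 forms and C6-S1 breaks, while C4-C5 and S1-N7 drop to single bonds and C5-C6 rises to a double bond.

The forecaster reasoned that a carbon on a positively polarized sulfur would be held by a long, weak bond, so that C6-S1 should stretch readily and change ahead of C4-N7. It reasoned that C4-N7 should form later, once the allyl fragment had slid across toward nitrogen. The forecaster pictured one concerted motion with a single transition state and no intermediate. The forecaster expected a transition state sitting midway along the path, since the step should release energy and C6-S1 should be weak. The forecaster expected a barrier figure set by the stabilizing methyl group on C5.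

From here on, unless the sentence names something else, read every energy as electronic energy at B3LYP-D3(BJ)/def2-SVP in the gas phase and every barrier as measured from the minimum at the reactant end of the path. Bond orders enter as well: by bond order is meant the Wiberg bond order in the IAO basis, by charge the IAO charge. The blind forecast that the path would run in one stage holds: the path has a single stage. Where along the path does the transition state lie? 45% of the stretch of the path in which the bonds change lies before the transition state. The bonds to watch there are C4-N7 and C6-S1: at 45% of the stretch of the path in which the bonds change, the electronic energy at B3LYP-D3(BJ)/def2-SVP in the gas phase is 8.2 kcal/mol above the minimum at the reactant end of the path, with C4-N7 at 2.37 Å (bond order 0.24), C6-S1 at 2.39 Å (0.40). How high is the climb? One figure from the calculation is a barrier of 19.8 kcal/mol above the minimum at the reactant end of the path, in electronic energy at ωB97M-V/def2-TZVP//B3LYP-D3(BJ)/def2-SVP in the gas phase. The path itself has a barrier of 8.2 kcal/mol above the minimum at the reactant end of the path, in electronic energy at B3LYP-D3(BJ)/def2-SVP in the gas phase. The blind forecast of 22.0 kcal/mol for the barrier in electronic energy above the minimum at the reactant end of the path at B3LYP-D3(BJ)/def2-SVP in the gas phase came out 13.8 kcal/mol too high. As for the position of the saddle point, the blind forecast that the transition state would be central does not hold: the two forming and breaking bonds have made 38% of their change in bond order at the transition state, on average: by that measure (under 40% early, over 60% late) it is early; where it lies on the way, in per cent of the stretch, is another measure.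

Do C4-N7 and C6-S1 change together or one after the other? The blind forecast that C6-S1 would change before C4-N7 along the path holds: along the path C4-N7 lags behind C6-S1. Bond by bond, C6-S1 is half changed at 43% of the stretch of the path in which the bonds change, while C4-N7 is half changed at 67% of that stretch. C4-N7 and C6-S1 come up once more: at 100% of the stretch of the path in which the bonds change, the electronic energy at B3LYP-D3(BJ)/def2-SVP in the gas phase is 12.6 kcal/mol below the minimum at the reactant end of the path, with C4-N7 at 1.56 Å (bond order 0.90), C6-S1 at 2.86 Å (0.03). The point at 100% of that stretch is not the path's end: its energy stands 14.0 kcal/mol above the minimum at the product end of the path. The step has a -26.6 kcal/mol reaction energy between the minima at the two ends of the path, in electronic energy at B3LYP-D3(BJ)/def2-SVP in the gas phase. A basis as small as def2-SVP describes oxidised sulfur poorly. On the same geometries the more reliable ωB97M-V/def2-TZVP gives this step a reaction energy of -16.5 kcal/mol.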